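What the forecaster could see was a pair of drawn structures, the list of bonds that change, and the level and medium of the calculation; what stayed hidden was every energy, every length and every bond order. The reactant is `C[CH:2]([C:5]#N)/[C:7](O)=[N:9]/N` and the product is `C/[CH:2]=[C:7](/O)[N:9](N)[C:5]#N`. Read off the drawings, the cyano group leaves the saturated carbon C2 and arrives at the imine nitrogen N9. The bond C2-C5 breaks and the bond N9-C5 forms. In the same step C2-C7 rises to a double bond and C7-N9 drops to a single bond. The hydroxyl group stays on C7, the amino group stays on N9, and the methyl group stays on C2. The reacting atoms C2, C7, N9 and C5 form a ring of four atoms at the transition state.

From these structures the forecaster pictured the cyano carbon bridging the two ends of the backbone across the central carbon. It reasoned that the cyano group could leave as a linear fragment and that the hydroxyl and amino groups should help the backbone to carry positive charge during the transfer. The forecaster judged that a four-membered arrangement would nevertheless be costly, with one bond breaking while another forms. It reasoned further that no catalyst and no proton relay would be at hand in the gas phase, so the barrier was expected to be high. On the energy balance, the forecaster thought the enol product should be less stable than the reactant with its carbon-nitrogen double bond. The forecaster inferred that the saddle point should therefore lie toward the product side. It expected the old carbon-carbon bond to be stretched beyond a normal single bond, and it expected the new nitrogen-carbon distance to be the shorter of the two.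

The calculated geometry comes next, bond by bond. For the bond that is made, the optimised saddle point has N9-C5 at 1.47 Å at the transition state. The forecast of 1.95 Å for N9-C5 was 0.48 Å too long. The bond that is given up starts with C2-C5 at 1.47 Å at the reactant end of the path, and the saddle point shows C2-C5 at 1.95 Å at the transition state. Concerning this second distance, the forecast of 2.15 Å for C2-C5 was 0.20 Å too long. The stationary point carries a single imaginary frequency of 473i cm-1, and within that mode C2-C5 makes up 90% of the stretching of the two forming and breaking bonds in the imaginary mode.

How far each bond has come is a matter of bond orders, and a convention is needed for them: the bond orders are of Wiberg's kind, in the IAO basis and the charges are IAO charges, at B3LYP-D3(BJ)/def2-SVP. On that scale N9-C5 has covered 74% of the way to its product bond order at the transition state, while C2-C5 has covered 55% of the way to its product bond order. The average is available as well: the two forming and breaking bonds have made 65% of their change in bond order on average. The two backbone bonds show a C2-C7 bond order of 1.14 and a C7-N9 bond order of 1.36. On the placement of the saddle point along the path, the blind forecast that the transition state would be late holds: the transition state is late.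

The energies remain, and their convention applies to both that are quoted: barriers are counted from the minimum at the reactant end of the path; unless something else is named they are given in electronic energy, in the gas phase, at ωB97M-V/def2-TZVP//B3LYP-D3(BJ)/def2-SVP. Between the end points the calculation finds a reaction energy in electronic energy between the minima at the two ends of the path at ωB97M-V/def2-TZVP//B3LYP-D3(BJ)/def2-SVP in the gas phase that comes to 25.2 kcal/mol. The climb to the four-membered saddle point comes out as a barrier of 71.1 kcal/mol in electronic energy above the minimum at the reactant end of the path at ωB97M-V/def2-TZVP//B3LYP-D3(BJ)/def2-SVP in the gas phase. Set against this number, the blind forecast of 42.0 kcal/mol for the barrier in electronic energy above the minimum at the reactant end of the path at ωB97M-V/def2-TZVP//B3LYP-D3(BJ)/def2-SVP in the gas phase was 29.1 kcal/mol too low.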